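A: Take the step as drawn: `c1(SC)c(c(nc2n1n[c:1]([O-:8])c2/N=N/N1C(=O)c2ccccc2C1=O)N)C#N.C=C[CH2:9][Br:6]>>C(#N)c1c(nc2c(/N=N/N3C(c4c(cccc4)C3=O)=O)[c:1]([O:8][CH2:9]C=C)nn2c1SC)N.[Br-:6]`. O8 bears the formal negative charge and sits on C1, a ring carbon with a ring nitrogen on one side. On its other side lies a ring carbon carrying a chain of three nitrogens that ends in a phthalimide nitrogen. C9 is a methylene carbon bearing Br6 and a vinyl group.

B: And which bonds change?

A: O8-C9 forms and C9-Br6 breaks, and Br6 appears in the product as bromide.

B: So what kind of step do we call that?

A: In kind, the step is an SN2 attack on an alkyl halide by an aryloxide.

B: How high is its barrier, then? And does one number answer that, or does the answer change with the kind of energy and with the zero of the count?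

A: Let me fix the terms: the scale is gas-phase electronic energy, from the separate molecules, unless noted. The neural network potential OrbMol v2 yielded both energies and geometries. In these terms the step has a barrier of 4.5 kcal/mol above the separated molecules, in electronic energy. The barrier comes from a single starting conformer.

B: That is bare electronic energy. What comes beside it?

A: Free energy, with its low modes treated after Grimme. That treatment places each vibration between an oscillator and a free rotor, and the softer the vibration, the closer to the rotor. Free energy (low modes treated after Grimme, 298 K, 1 atm) instead of electronic energy raises the barrier counted from the separated molecules by 13.8 kcal/mol. The step then shows a barrier of 18.3 kcal/mol above the separate molecules, in free energy.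

B: Must the count begin with the molecules apart? The two partners can also be taken as held together at a minimum.

A: Taken that way, the step has a barrier of 16.3 kcal/mol above the partners' complex, in electronic energy.

B: How far apart do those two zeros lie?

A: Counting from the two partners' complex instead of the isolated molecules puts 11.8 kcal/mol on the electronic barrier.

B: And the free-energy figure from that same zero?

A: There this step shows a barrier of 16.8 kcal/mol above the complex of both partners, in free energy. The potential approximates ωB97M-V/def2-TZVPD.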